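Start with the groups at the reacting atoms in `C[Si](C)(C)[N:6]=[N+:8]=[N-:2].C[C:1]#[C:4]C(F)F>>C[Si](C)(C)[n:6]1[n:8][n:2][c:4](C(F)F)[c:1]1C`: a trimethylsilyl group sits on N6 of the azide, a methyl group on C1 of the alkyne and a difluoromethyl group on C4. The step drawn here, read from left to right, is a 1,3-dipolar cycloaddition of an azide to an alkyne. What are the two molecules you are looking at? `C[Si](C)(C)[N:6]=[N+:8]=[N-:2]` is trimethylsilyl azide, a chain of three nitrogens in which N6 carries the silicon, N8 in the middle carries the formal positive charge and the terminal N2 the formal negative one. `C[C:1]#[C:4]C(F)F` is an alkyne whose triple bond joins C1 and C4. Which bonds are new? Two bonds form: N6-C1 and N2-C4. And the bonds already there? N6-N8 and N8-N2, drawn double, and C1-C4, drawn triple, now stand in a ring. That ring, in `C[c:1]1[c:4](C(F)F)[n:2][n:8][n:6]1[Si](C)(C)C`, has five atoms and the formal charges are gone: N6 now bears C1 beside its silyl group, and C4 bears N2 beside its difluoromethyl group. Gas phase, electronic energies, barriers from the complex of the two partners; the geometries come from B3LYP-D3(BJ)/def2-SVP. This step's barrier reads 25.7 kcal/mol at B3LYP-D3(BJ)/def2-SVP and 26.0 kcal/mol at B3LYP-D3(BJ)/def2-TZVP, a move by +0.3 kcal/mol. The class's own record, 93 steps computed alike: a median move of +1.9 kcal/mol, eight of ten from +1.3 kcal/mol to +2.4 kcal/mol: this step lies under the lower end of that span. For a next step computed alike, put the B3LYP-D3(BJ)/def2-TZVP barrier at the B3LYP-D3(BJ)/def2-SVP barrier plus the class's median, allowance 0.6 kcal/mol: no fewer than eight of ten counted steps lay within the allowance. By themselves this step's two barriers differ by 0.3 kcal/mol; adding the median gives 27.6 kcal/mol and leaves 1.6 kcal/mol: outside the allowance; here the barrier at B3LYP-D3(BJ)/def2-SVP taken as it is lies nearer than the sum. The 93 steps counted do not include this step.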